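`C[Si-:3](C)[S@H+:2]CCC1CCC1`

Look first at what sits on the two reacting atoms. Silicon, Si3, carries two methyl groups and a formal negative charge. Its neighbour S2 carries a formal positive charge, the hydrogen H2 and a two-carbon chain that ends in a four-membered ring. Here is the reaction as drawn: `C[Si-:3](C)[S@H+:2]CCC1CCC1>>C[SiH:3](C)[S:2]CCC1CCC1`. As drawn, from left to right, this step is a shift of a hydrogen from sulfur to silicon in the Lewis adduct of a silylene with a single thiol molecule, the second half of the insertion into the S-H bond, computed in the gas phase. What has to change? Si3-H2 forms and S2-H2 breaks, and on the right neither Si3 nor S2 carries a formal charge.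

The saddle point and the minima on both sides were optimised at B3LYP-D3(BJ)/def2-SVP, and every other level you meet today is a single point on those structures. Three questions are open. How high is the barrier? What is the reaction energy? And how far do these two numbers differ from level to level?

What follows is electronic energy at B3LYP-D3(BJ)/def2-SVP in the gas phase, with each barrier counted from the reactant at its lowest located minimum, wherever nothing else is named. On that footing, the saddle point stands at a barrier that comes to 9.1 kcal/mol in electronic energy above the reactant at its lowest located minimum at B3LYP-D3(BJ)/def2-SVP in the gas phase. The step ends with a -53.5 kcal/mol reaction energy in electronic energy between the reactant and the product, each at its lowest located minimum at B3LYP-D3(BJ)/def2-SVP in the gas phase.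

Now keep the functional and change the basis set. What do you get? The saddle point comes out at a barrier that comes to 10.4 kcal/mol in electronic energy above the reactant at its lowest located minimum at B3LYP-D3(BJ)/6-31G(d)//B3LYP-D3(BJ)/def2-SVP in the gas phase. The calculation pairs it with a -55.5 kcal/mol reaction energy in electronic energy between the reactant and the product, each at its lowest located minimum at B3LYP-D3(BJ)/6-31G(d)//B3LYP-D3(BJ)/def2-SVP in the gas phase. With B3LYP-D3(BJ)/def2-SVP as the reference, B3LYP-D3(BJ)/6-31G(d)//B3LYP-D3(BJ)/def2-SVP gives a barrier, counted from the reactant at its lowest located minimum, that is 1.3 kcal/mol higher, in electronic energy in the gas phase.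

Stay on that basis set and leave the dispersion term off. Here you read a barrier that comes to 10.0 kcal/mol in electronic energy above the reactant at its lowest located minimum at B3LYP/6-31G(d)//B3LYP-D3(BJ)/def2-SVP in the gas phase. For the whole step there is a -54.8 kcal/mol reaction energy in electronic energy between the reactant and the product, each at its lowest located minimum at B3LYP/6-31G(d)//B3LYP-D3(BJ)/def2-SVP in the gas phase. With B3LYP-D3(BJ)/def2-SVP as the reference, B3LYP/6-31G(d)//B3LYP-D3(BJ)/def2-SVP moves the barrier, counted from the reactant at its lowest located minimum, by no more than 0.9 kcal/mol, in electronic energy in the gas phase: the two values count as about the same.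

What about a different functional on the same basis set? The hydrogen shift then has a barrier that comes to 12.6 kcal/mol in electronic energy above the reactant at its lowest located minimum at M06-2X/6-31G(d)//B3LYP-D3(BJ)/def2-SVP in the gas phase. Its end point lies at a -56.1 kcal/mol reaction energy in electronic energy between the reactant and the product, each at its lowest located minimum at M06-2X/6-31G(d)//B3LYP-D3(BJ)/def2-SVP in the gas phase. With B3LYP-D3(BJ)/def2-SVP as the reference, M06-2X/6-31G(d)//B3LYP-D3(BJ)/def2-SVP gives a barrier, counted from the reactant at its lowest located minimum, that is 3.5 kcal/mol higher, in electronic energy in the gas phase.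

One functional remains, on two basis sets. Begin with the basis set of the optimisation. You find a barrier that comes to 10.5 kcal/mol in electronic energy above the reactant at its lowest located minimum at ωB97X-D/def2-SVP//B3LYP-D3(BJ)/def2-SVP in the gas phase. Beside it stands a -57.0 kcal/mol reaction energy in electronic energy between the reactant and the product, each at its lowest located minimum at ωB97X-D/def2-SVP//B3LYP-D3(BJ)/def2-SVP in the gas phase. With B3LYP-D3(BJ)/def2-SVP as the reference, ωB97X-D/def2-SVP//B3LYP-D3(BJ)/def2-SVP gives a barrier, counted from the reactant at its lowest located minimum, that is 1.4 kcal/mol higher, in electronic energy in the gas phase.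

And on the last basis set? The step has a barrier that comes to 11.0 kcal/mol in electronic energy above the reactant at its lowest located minimum at ωB97X-D/6-311+G(d,p)//B3LYP-D3(BJ)/def2-SVP in the gas phase. Its product lies at a -56.4 kcal/mol reaction energy in electronic energy between the reactant and the product, each at its lowest located minimum at ωB97X-D/6-311+G(d,p)//B3LYP-D3(BJ)/def2-SVP in the gas phase. With B3LYP-D3(BJ)/def2-SVP as the reference, ωB97X-D/6-311+G(d,p)//B3LYP-D3(BJ)/def2-SVP gives a barrier, counted from the reactant at its lowest located minimum, that is 1.9 kcal/mol higher, in electronic energy in the gas phase.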